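What becomes of these two molecules when they join, bond by bond?

Good question; let us take it slowly and begin with the groups at the reacting atoms, as the drawing gives them: `C1C[N+:1]([O-:2])=[CH:8]C1.COC(=O)[C:6](C(F)(F)F)=[O:5]>>COC(=O)[C@@:6]1(C(F)(F)F)[O:2][N:1]2CCC[C@@H:8]2[O:5]1`. The step drawn here, read from left to right, is a 1,3-dipolar cycloaddition of a nitrone to a carbonyl group.

Take the left side. In the carbonyl partner, C6 bears a trifluoromethyl group and a methoxycarbonyl group, and its double bond runs to O5. This carbon has no hydrogen on it. In the nitrone, C8 bears a single hydrogen and is double-bonded to N1. N1 carries O2, and the formal charges sit on this pair: positive on N1, negative on O2. The nitrone is a five-membered ring of one nitrogen and four carbons, while the carbonyl partner is an open chain.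

Now the right side, where one neutral molecule stands. Two bonds are new: C8-O5 and O2-C6. C8-N1 drops to a single bond, and O5-C6 drops to a single bond. Each oxygen has thereby gone from the end of a bond to a bridging place: O5 links C6 with C8, and O2 links C6 with N1. The new bonds close a second five-membered ring, made up of C6, O2, N1, C8 and O5, and the product is a bicycle. The formal charges of the nitrone are gone. C6 and C8 are both drawn as stereocentres, each with a defined configuration, and the drawing shows one stereoisomer of the product.

The class is one in which two molecules become one; a reaction energy here is the product side's energy less the reactant side's, taken between the separate, relaxed molecules of the two sides; a single level serves throughout, B3LYP-D3(BJ)/def2-SVP in the gas phase, for geometries and harmonic frequencies too; 298.15 K, every species an ideal gas at 1 atm. This step's reaction energy is -26.0 kcal/mol in electronic energy and -8.2 kcal/mol in free energy: a correction of +17.8 kcal/mol. +15.5 kcal/mol is the entropy term by itself: two freely moving molecules have become one, which trades translation and rotation for vibration; the rest of the correction, +2.3 kcal/mol, is zero-point energy and thermal enthalpy. Leaving the class aside and counting all 22,021 computed steps in which two molecules become one, none larger than 28 non-hydrogen atoms, the corrections centre on a median of +18.1 kcal/mol, with four in five between +16.1 kcal/mol and +19.7 kcal/mol; for a similar step of a class not counted here: add 18.1 kcal/mol to its electronic reaction energy; margin 2.0 kcal/mol. The margin is too narrow for some kinds of joining, though, whose correction is only about 15 kcal/mol. Counting this class alone, 36 steps give a median correction of +18.1 kcal/mol, four in five between +17.3 kcal/mol and +18.7 kcal/mol; this step lies inside that range. On a further step of the class the estimate of the reaction energy in free energy is its electronic reaction energy plus 18.1 kcal/mol, give or take 0.8 kcal/mol, as far as that range reaches from the median; the two margins come from how far the corrections scatter; the error of the level itself is in neither. Worked on this step, the rule by the count of molecules gives -7.9 kcal/mol; computed: -8.2 kcal/mol; 0.3 kcal/mol apart, inside the count's margin of 2.0 kcal/mol. The class's rule yields -26.0 kcal/mol plus 18.1 kcal/mol, that is -7.9 kcal/mol, and leaves 0.3 kcal/mol to the computed -8.2 kcal/mol: inside the class's margin of 0.8 kcal/mol; here the two rules come equally near.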